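What sits on the reacting atoms? The azide `C[N:2]=[N+:4]=[N-:6]` carries a methyl group on N2, and its chain of three nitrogens runs on through N4, which bears the formal plus charge, to N6, which bears the formal minus charge and has no further group. The alkyne `CC(=O)OCC[C:3]#[CH:9]` has its triple bond between C3 and C9. C3 carries a two-carbon chain that ends in the ester group, and C9 carries a hydrogen.

Which bonds can form? Azide and alkyne can meet in two orientations, and each joins the two ends of the azide to the two alkyne carbons. The whole change is drawn in `C[N:2]=[N+:4]=[N-:6].CC(=O)OCC[C:3]#[CH:9]>>CC(=O)OCC[c:3]1[n:2](C)[n:4][n:6][cH:9]1` for one orientation. The substituted carbon at substituted nitrogen path makes N2-C3 and N6-C9 and leads to `CC(=O)OCC[c:3]1[cH:9][n:6][n:4][n:2]1C`, where the chain and the methyl group stand on neighbouring ring atoms. The substituted carbon at terminal nitrogen path makes N2-C9 and N6-C3 and leads to `CC(=O)OCC[c:3]1[cH:9][n:2](C)[n:4][n:6]1`, where C9 lies beside the methyl-bearing N2. Each product holds a ring of five atoms.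

What should tip the balance between these orientations? The forecaster reasoned that the chain on C3 and the methyl on N2 were weak actors. It mistook N6 for the nucleophilic end of the azide, which is really the methyl-bearing N2, and argued that the nucleophilic end would bond to the accessible terminal carbon, which on that premise would put N6 on C9. The forecaster reasoned that C3 and its chain beside the methyl-bearing N2 would pull the other way. It expected that these two faint effects would largely cancel. The forecaster judged that the two barriers would be essentially equal and that the gap between them would be very slight.

What follows is electronic energy at ωB97M-V/def2-TZVP on geometries from B3LYP-D3(BJ)/def2-SVP in the gas phase, with each barrier counted from the separated molecules, wherever nothing else is named. On the two heights, the blind forecast that the two barriers would come out about the same does not hold: the barrier in electronic energy above the separated molecules at ωB97M-V/def2-TZVP//B3LYP-D3(BJ)/def2-SVP in the gas phase on the substituted carbon at substituted nitrogen path, 17.6 kcal/mol, is lower than that on the substituted carbon at terminal nitrogen path, 19.0 kcal/mol. As to the size of the gap, the blind forecast of 0.5 kcal/mol for the gap between the two barriers in electronic energy above the separated molecules at ωB97M-V/def2-TZVP//B3LYP-D3(BJ)/def2-SVP in the gas phase came out 0.9 kcal/mol too small.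

Where does that leave the fork? In the calculation, the barrier in electronic energy above the separated molecules at ωB97M-V/def2-TZVP//B3LYP-D3(BJ)/def2-SVP in the gas phase of the substituted carbon at terminal nitrogen path lies 1.4 kcal/mol above that of the substituted carbon at substituted nitrogen path. The substituted carbon at substituted nitrogen path is favoured over the substituted carbon at terminal nitrogen path, of the paths computed.

What do the two saddle points look like? By bond order is meant the Wiberg bond order in the IAO basis, at B3LYP-D3(BJ)/def2-SVP. Each transition state holds the five reacting atoms in a ring. The transition state is early in both paths. The two paths are about the same in the mean share of their change in bond order that the two forming bonds have made and the synchronicity, all at the transition state.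

Where do the two structures part ways? The lengths of the new bonds are the place to look. On this count, N6-C9 at the transition state of the substituted carbon at substituted nitrogen path, 2.13 Å, is shorter than N2-C3, 2.23 Å. As for progress, N6-C9 and N2-C3 are about equally far along at the transition state of the substituted carbon at substituted nitrogen path. The rival structure has its own pair of lengths, and N6-C3 at the transition state of the substituted carbon at terminal nitrogen path, 2.21 Å, is longer than N2-C9, 2.13 Å. On progress there, at the transition state of the substituted carbon at terminal nitrogen path, N2-C9 and N6-C3 are about equally far along.

What lies at the end of each path? Each ends in a ring of three nitrogens and two carbons. The reaction energy in electronic energy between the separate, relaxed molecules of the two sides at ωB97M-V/def2-TZVP//B3LYP-D3(BJ)/def2-SVP in the gas phase on the substituted carbon at substituted nitrogen path, -76.5 kcal/mol, and that on the substituted carbon at terminal nitrogen path, -75.9 kcal/mol, are about the same.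

How much does the gap hang on the method? The barrier in electronic energy above the separated molecules at B3LYP-D3(BJ)/def2-SVP in the gas phase on the substituted carbon at substituted nitrogen path, 10.8 kcal/mol, is lower than that on the substituted carbon at terminal nitrogen path, 12.9 kcal/mol.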